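At the reactant end of the path stand two molecules, the azide `C[N:3]=[N+:8]=[N-:5]` and the alkene `C/[CH:6]=[CH:7]\C1CCC1`. The step under discussion is drawn as `C[N:3]=[N+:8]=[N-:5].C/[CH:6]=[CH:7]\C1CCC1>>C[N:3]1[N:8]=[N:5][C@H:7](C2CCC2)[C@@H:6]1C`. The step drawn here, read from left to right, is a 1,3-dipolar cycloaddition of an azide to an alkene.

Read the azide from its methyl group: the methyl carbon is bonded to N3, N3 is doubly bonded to the central atom N8, and N8 is doubly bonded to the terminal atom N5. Formally, N8 carries a positive charge and N5 a negative one. In the alkene, C6 bears a methyl group and C7 bears a cyclobutyl group, a ring of four carbons. Each of these two carbons also carries one hydrogen, and the double bond between them is drawn with the methyl group and the cyclobutyl group on the same side.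

The drawn product holds a new ring of five atoms, which runs through N3, N8, N5, C7 and C6 and closes back to N3. Two bonds form, N3-C6 and N5-C7, and each joins an end of the azide to one alkene carbon. N3-N8 drops to a single bond, and C6-C7 drops to a single bond. N8-N5 is drawn double on both sides of the arrow. The methyl groups and the cyclobutyl ring stay as drawn on their atoms.

The drawing leaves the energies and the bond orders open. For what comes next, unless something else is named, an energy here is an electronic energy at B3LYP-D3(BJ)/def2-SVP in the gas phase and a barrier is counted from the complex of the two partners. Here charges are IAO charges and bond orders are Wiberg bond orders in the IAO basis.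

Where on the path does the transition state lie? 43% of the stretch of the path in which the bonds change lies before the transition state. How far have N3-C6 and N5-C7 come there, on the measure of bond order? The two forming bonds have made 34% of their change in bond order at the transition state, on average: by that measure (under 40% early, over 60% late) it is early; where it lies on the way, in per cent of the stretch, is another measure. And how high does the transition state stand? The calculation gives a barrier of 19.2 kcal/mol in electronic energy above the complex of the two partners at B3LYP-D3(BJ)/def2-SVP in the gas phase, and beside it stands a barrier of 24.0 kcal/mol in electronic energy above the complex of the two partners at ωB97M-V/def2-TZVP//B3LYP-D3(BJ)/def2-SVP in the gas phase. The path runs in one stage.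

Look now at the atoms N3 and C6, and at N5 and C7: at 49% of the stretch of the path in which the bonds change, the electronic energy at B3LYP-D3(BJ)/def2-SVP in the gas phase is 18.8 kcal/mol above the complex of the two partners, with N3-C6 at 2.12 Å (bond order 0.38), N5-C7 at 2.07 Å (0.44). Then the same atoms again: at 98% of that stretch the energy is -13.7 kcal/mol, with N3-C6 at 1.60 Å (bond order 0.89), N5-C7 at 1.57 Å (0.93). At 98% of that stretch the path is not yet at its end: the energy there lies 9.8 kcal/mol above the minimum at the product end of the path. The step has a -23.5 kcal/mol reaction energy in electronic energy between the minima at the two ends of the path at B3LYP-D3(BJ)/def2-SVP in the gas phase.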